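What could the forecaster see? The structures, the bonds that change, the level, the medium and what was asked. What could it not see? Any number of the calculation. Here is the step as it was drawn, with labels on the reacting atoms: `c1ccc(/[CH:3]=[N:7]/c2ccc(F)cc2)c(n1)-c1ccccc1Cl.C1CC[N:6]([C@@H]1[C:4](=O)[OH:11])/[CH:2]=[CH:1]/C>>c1ccc([C@@H:3]([C@@H:1](C)/[CH:2]=[N+:6]2/[C@@H](CCC2)[C:4](=O)[O-:11])[NH:7]c2ccc(cc2)F)c(-c2c(Cl)cccc2)n1`.

In kind, the step is an addition of a proline enamine to an imine.

Read the two sides with me. On the left you have the substrate, with its double bond N7-C3, and the propanal proline enamine, with its double bond C2-C1 and its carboxylic acid group. Which bonds must change? C3-C1 forms, N7-H11 forms and H11-O11 breaks. In the product, N6 carries a positive charge and O11 a negative one.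

How did the forecaster reason from there? The forecaster pictured C1 attacking C3 with the acid delivering H11 to N7, all in one cyclic event. It expected a transition state fairly early to middle for the carbon-carbon bond, with C3-C1 clearly unformed. The forecaster reasoned that charge building up on N7 would need early compensation. The proton should therefore be substantially shared, with H11-O11 stretched well past a normal hydroxyl length and H11 not yet fully on N7. And the height? The forecaster reasoned that the weak contact of the acid with N7 would be partly lost. It argued that charge separation would be costly, and that the lost enamine conjugation would add to the cost.

Now you turn to the calculation.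

Energies and structures were produced by the neural network potential OrbMol v2.

The scale is gas-phase free energy (1 atm, 298 K, low modes treated after Grimme), from the partners' complex.

What separates the two sides? The step comes with a reaction energy of 8.8 kcal/mol from start to end of the path. And how high is the saddle point? This step has a barrier that comes to 23.0 kcal/mol. The blind guess of 14.0 kcal/mol for the barrier proved 9.0 kcal/mol too low. The start is one located arrangement of the partners, in one conformer, which need not be the lowest.

Next, take the bonds one at a time.

The bond orders are Wiberg's, computed with GFN2-xTB.

Around the two reacting carbons, the saddle point has C3-C1 with a bond order of 0.28 at the saddle point and C2-C1 with a bond order of 1.44. The two nitrogens give you N6-C2 with a bond order of 1.38 and N7-C3 with a bond order of 1.36. How do the distances look? The product shows C3-C1 measuring 1.58 Å at the path's product end. The saddle point shows C3-C1 of length 2.25 Å at the saddle. The guess of 2.05 Å for C3-C1 ended up 0.20 Å too short.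

And the proton? For H11 and its carboxyl group, the saddle point has N7-H11 with a bond order of 0.81 and H11-O11 with a bond order of 0.09, beside O11-C4 with a bond order of 1.41. The reactant shows H11-O11 at 0.98 Å at the path's start, and the product shows an N7-H11 distance of 1.01 Å at the path's end. Look finally at the transition state, with N7-H11 of length 1.05 Å at the saddle point and an H11-O11 distance of 1.71 Å at the transition state. The forecast of 1.25 Å for H11-O11 turned out 0.46 Å too short. The potential was built to copy ωB97M-V with def2-TZVPD. A fit to DFT on steps of this kind lowered the energy of the saddle point by three tenths of a kcal/mol.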